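The forecaster thought of a bridge on seeing this drawing: `O(c1ccc(cc1)-c1cc2c([c:5](=[O:8])[nH:2]c(n2)NC(C)C)s1)C.C[OH:1]>>s1c(cc2c1[c:5]([n:2]c(NC(C)C)n2)[OH:8])-c1ccc(cc1)OC.C[OH:1]`. The drawing shows a proton shift from a nitrogen to the oxygen of the carbonyl group beside it, with methanol carrying the proton. The forecaster saw the structures, the changing bonds, the method and the questions, and no number.

What does the drawing itself show? In the substrate, N2 bears H2 and stands next to C5, which carries the carbonyl oxygen O8. In the methanol, O1 bears H1. In the products, O8 bears the former H1, O1 bears the former H2 and N2 bears no hydrogen. O8-H1 and H2-O1 form, while N2-H2 and H1-O1 break.

How high should the barrier be? The forecaster pictured the methanol bridging N2 and O8 in a closed cycle of atoms. It expected both protons to shift in a single concerted act. The forecaster reasoned that this ring would be far less tight than the arrangement of an unassisted shift. It argued that nearly straight proton paths would lower the barrier substantially. The fused thiophene and the aryl group should matter only mildly. The isopropylamino group was thought to matter more. The forecaster reasoned that its donation into the ring would make the carbonyl oxygen more basic and help O8 take up H1. It concluded that the barrier would come mainly from the cost of moving two protons. The forecaster inferred its figure from related systems.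

What should the transition state look like? The forecaster assumed the carbonyl oxygen to be the most basic site. It assumed methanol to be a poor proton acceptor in the gas phase. The forecaster expected a transition state leaning toward a protonated ring with a methoxide-like bridge. H1 should be largely transferred to O8, with a short O8-H1 bond. H2 should be only partly delivered to O1, with a longer H2-O1 bond.

Now the energies. The origin of energies and geometries is the neural network potential OrbMol v2. The potential approximates ωB97M-V with def2-TZVPD. A small network taught on similar steps at the potential's target DFT level corrected the electronic energies. Numbers mean gas-phase electronic energy, counted from the complex of both partners. This step carries a 2.9 kcal/mol reaction energy from the first minimum to the last, where the products stay together as one complex. The climb comes out as a barrier of 15.6 kcal/mol. The blind forecast of 15.0 kcal/mol for the barrier was 0.6 kcal/mol too low. The barrier counts from one arrangement and conformer of the partners, and a lower one may exist.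

How far have the bonds changed in the picture of the saddle point? GFN2-xTB provided the Wiberg bond orders. Of the bonds that form, the calculation shows a bond order of 0.40 for O8-H1 at the transition state and a bond order of 0.43 for H2-O1. Of the bonds that break, it has a bond order of 0.44 for N2-H2 and a bond order of 0.43 for H1-O1. The carbon-oxygen bond of the carbonyl group shows a bond order of 1.34 for C5-O8.

And the lengths? The two bonds that break come with N2-H2 of length 1.02 Å at the path's reactant end and H1-O1 at 0.98 Å at the path's start. The same two bonds then show N2-H2 of length 1.27 Å at the saddle and H1-O1 at 1.21 Å at the saddle. The two bonds that form appear with O8-H1 measuring 0.99 Å at the end of the path and H2-O1 at 0.98 Å at the path's end.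

That leaves the two bonds to hydrogen that are new in the products. On the carbonyl side the optimised structure shows an O8-H1 separation of 1.22 Å at the saddle point. The forecast of 1.12 Å for O8-H1 lay 0.10 Å too short. On the methanol side it has H2-O1 of length 1.23 Å at the saddle point. The guess of 1.28 Å for H2-O1 was 0.05 Å too long. Zero-point energy is missing from the electronic energies, while a hydrogen moves in this step.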